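Two bonds have to be made in `C/[N+:7]([CH2-:2])=[CH:5]/C#N.CN(C)[CH:8]=[CH2:9]>>CN(C)[C@@H:8]1[CH2:2][N:7](C)[C@@H:5](C#N)[CH2:9]1`: C5-C9 and C2-C8, and no bond is drawn as broken outright. The partner `[CH2-:2]/[N+:7](C)=[CH:5]\C#N` supplies a chain of three atoms, C2, N7 and C5. C2 is a methylene end with the formal negative charge, N7 carries a methyl group and the formal positive charge, and C5 carries one hydrogen and the cyano group and stands doubly bonded to N7. The partner `[CH2:9]=[CH:8]N(C)C` supplies two carbons joined by a double bond: C8, with one hydrogen and the dimethylamino group, and C9, a methylene end. In the product, C9-C8 drops to a single bond. The drawn product pairs the ends: C5, with the cyano group, bonds to the methylene end C9, and the methylene end C2 bonds to C8, with the dimethylamino group. The product is a five-membered ring, read round as N7, C2, C8, C9 and C5, closing back on N7. C9 stands between the carbon with the cyano group and the carbon with the dimethylamino group, and N7 stands between C2 and C5 and keeps its methyl group. The drawn product bears no formal charge: N7 is now an amine nitrogen with three single bonds. C5 and C8 are stereocentres in the product, each drawn with a defined configuration. Both new bonds belong to the same step, and its transition state is endo. How high is the saddle point between these structures?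

Each number in a solvent rests on single points at the gas-phase geometries, in electronic energy at B3LYP-D3(BJ)/def2-SVP, and is set against the gas phase; the barrier is counted from the complex of the two partners; up to 0.5 kcal/mol counts as about the same. The calculation finds a barrier of 14.9 kcal/mol in the gas phase. In the conductor-like model acetonitrile raises the barrier by 0.6 kcal/mol and toluene raises it by 0.3 kcal/mol: the second counts as about the same as in the gas phase. The cyano group stays on C5 and the dimethylamino group on C8 throughout the step. In SMD acetonitrile raises the barrier by 1.0 kcal/mol and toluene raises it by 0.7 kcal/mol. Which of the two continuum models is used, the conductor-like one or SMD, moves the barrier by no more than 0.5 kcal/mol for either solvent. The charges are IAO charges. The labelled atoms are C2, N7 and C5 of `[CH2-:2]/[N+:7](C)=[CH:5]\C#N` and C8 and C9 of `[CH2:9]=[CH:8]N(C)C`; at them C5-C9 and C2-C8 form and C9-C8 drops to a single bond. The labelled atoms bear 0.26 e less charge, whatever its sign, at the transition state than at the reactant end of the path. In every 100 steps computed alike whose labelled atoms bear over 0.10 e less charge, signs aside, at the transition state, acetonitrile in the conductor-like model lowers the barrier in 31, raises it in 33 and leaves it about the same in 36: this step belongs to the 33 with the higher barrier; in SMD acetonitrile raises this step's barrier.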